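`C[C:7](=[CH:1][NH:3][C:9](N)=O)[CH3:2]`

A: The forecaster's first thought was that the reacting atoms should close a ring. It pictured H2 handed from the methyl carbon C2 to the carbonyl carbon C9. The reaction is `C[C:7](=[CH:1][NH:3][C:9](N)=O)[CH3:2]>>[H]/[N:3]=[CH:1]/[C:7](C)=[CH2:2].N[CH:9]=O`.

B: Let me read the drawing for myself. In the reactant `C[C:7](=[CH:1][NH:3][C:9](N)=O)[CH3:2]`, H2 sits on C2, and N3 is bonded to C1 and to C9. In the products `[H]/[N:3]=[CH:1]/[C:7](C)=[CH2:2]` and `N[CH:9]=O`, the former H2 sits on C9. So C9-H2 forms, while C2-H2 breaks and N3-C9 breaks. How did the forecaster get to a barrier?

A: The forecaster thought that C9 would be a poor place to deliver a hydrogen, because two nitrogen lone pairs were assumed to feed into that carbonyl group. It reasoned that the nitrogen-to-carbonyl bond to be given up should be a strong one. It also argued that moving a hydrogen from one carbon to another would be costly in itself. From these reasons it expected a high barrier.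

B: And the geometry?

A: The forecaster reasoned that both partial bonds to H2 should fall in the range usual for such shifts. It expected H2 to stand further from C2 than from C9, and it guessed a late transition state.

B: Then the calculation.

The RGD1 data set reports no path followed from this saddle point at a DFT level; it assigned the saddle point to this reaction with a trained classifier. The saddle point and the energies are the set's: electronic energies at B3LYP-D3/TZVP in the gas phase, each side as the set optimised it, each molecule on its own. Ours, at B3LYP-D3(BJ)/def2-SVP on the set's geometries, are the bond orders (Wiberg, IAO basis) and the IAO charges.

A: Take the hydrogen between its two carbons. The optimised saddle point has C9-H2 measuring 1.39 Å at the transition state. On that distance, the forecast of 1.32 Å for C9-H2 is 0.07 Å shorter than the calculated value and counts as a hit.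

B: What about the bond that H2 gives up?

A: The same structure shows C2-H2 measuring 1.31 Å. The forecast of 1.45 Å for C2-H2 is 0.14 Å longer than the calculated value and counts as a hit.

B: So which carbon holds H2 closer?

A: C2-H2 at the transition state, 1.31 Å, is shorter than C9-H2, 1.39 Å. So the guess that H2 would stand further from C2 than from C9 does not hold.

B: The third bond of the ring is N3-C9. Where does it stand?

A: The saddle point has N3-C9 measuring 2.12 Å at the transition state, and in bond orders the bond order of N3-C9 at the transition state, 0.33, is smaller than that of C2-H2, 0.51.

B: How far has each bond come, as a share of its change?

A: For the two bonds to hydrogen: C9-H2 has made 45% of its change in bond order at the transition state, and C2-H2 has made 45% of its change in bond order. For the third, N3-C9 has made 70% of its change in bond order.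

B: I would like that comparison said plainly.

A: N3-C9 is further along than C9-H2 at the transition state, and at the transition state, N3-C9 is further along than C2-H2.

B: The skeleton between C2 and N3 changes too. In the drawings C2-C7 rises to a double bond, C7-C1 drops to a single bond and N3-C1 rises to a double bond. What do the bond orders say there?

A: The calculation finds C2-C7 with a bond order of 1.30 at the transition state, C7-C1 with a bond order of 1.40 and N3-C1 with a bond order of 1.49.

B: And the look of the transition state as a whole?

A: On average the three forming and breaking bonds stand at 54% of their change in bond order. As to its position, the blind forecast that the transition state would be late does not hold: this is a central transition state.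

B: Now the energies. What separates the two sides?

A: The two sides differ by a reaction energy that comes to 29.4 kcal/mol. For the back reaction the computed figure is a 37.2 kcal/mol reverse barrier above the separate products.

B: How high is the forward climb?

A: The saddle point stands as a 66.6 kcal/mol barrier above the reactant. The blind forecast of 80.0 kcal/mol for the barrier lies 13.4 kcal/mol over the calculated value.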